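`[RhH2+:4]<-1<-2(<-[CH2:5]=[CH:2]2c2cccc3c2ccc(CC2N[S@@](=O)ON=2)c3)(<-[OH]C)<-[P:3](C)(C)c2c(cccc2)[P:6]1(C)C`

Next to Rh4 sit two hydrides, one of them H4, and the side-on alkene C2-C5. I follow the naphthalene ring on C2 out to a methylene and a sulfur heterocycle. I watch H4 and C5. Here is the step: `[RhH2+:4]<-1<-2(<-[CH2:5]=[CH:2]2c2cccc3c2ccc(CC2N[S@@](=O)ON=2)c3)(<-[OH]C)<-[P:3](C)(C)c2c(cccc2)[P:6]1(C)C>>[RhH+:4]<-1([C@H:2]([CH3:5])c2c3c(ccc2)cc(CC2=NO[S@](=O)N2)cc3)(<-[OH]C)<-[P:3](c2ccccc2[P:6]1(C)C)(C)C` The step is an insertion of an alkene into one rhodium-hydrogen bond of a cationic dihydride. At the start Rh4 bears bis(dimethylphosphino)benzene and methanol. At the start the alkene is already lined up with the bond from Rh4 to H4. The whole holds a single positive charge overall, and no counterion was included. The source of structures and energies is the neural network potential OrbMol v2. One arrangement of the ligands was computed.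

The forecaster worked from the drawing, the type of step and a note on the start, and had no number. It read a cationic metal held by a rigid, electron-rich diphosphine, took methanol for a weak donor, and judged the hydride opposite a strong donor to be labile. It reasoned that the metal pulled electron density from the aligned alkene, which made delivery to C5 easy, and it settled on a low barrier. It sent hydrogen to the terminal carbon C5 and left rhodium on the benzylic carbon C2, where it took the naphthyl ring to support growing positive character (probably a mistake, since the carbon left on the metal usually gains negative character), and the distant heterocycle stayed a spectator. Bulk at that secondary carbon and lost conjugation limited the driving force, yet it judged the trade of a weak alkene hold and a rhodium-hydrogen bond for a carbon-hydrogen and a rhodium-carbon bond clearly downhill. It therefore placed the saddle point early to moderately advanced, with Rh4-H4 stretching only modestly as H4 bent toward C5.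

Now I turn to the calculation. OrbMol v2 aims to copy ωB97M-V/def2-TZVPD; a small network trained at this level on like steps corrected the electronic energies. Zero-point energy is missing from the electronic energies, and a hydrogen moves in this step. Energies are gas-phase electronic energy, counted from the starting form. I find a saddle point 2.6 kcal/mol above the start. The barrier rests on one initial conformer. The guess for the barrier, 5.5 kcal/mol, turned out 2.9 kcal/mol too high. The step ends 3.0 kcal/mol below its start. For end minus start the guess stood at -9.0 kcal/mol, 6.0 kcal/mol too low. From the end I read a barrier that comes to 5.6 kcal/mol for the way back. One barrier of the step, forward or back, lies near the method's error.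

Next I take the bonds at the metal. At the saddle point Rh4-H4 is 1.62 Å; it is 1.58 Å in the first minimum and 1.84 Å in the second minimum. For Rh4-H4 in the transition structure the forecast stood at 1.67 Å, 0.05 Å too long. In the first minimum Rh4-C5 is 2.27 Å, at the transition state 2.25 Å, in the second minimum 2.33 Å. Rh4-C2 is 2.20 Å in the transition state and 2.11 Å in the second minimum. In the first minimum C2-C5 is 1.38 Å, at the transition state 1.42 Å, in the second minimum 1.49 Å. Rh4-P3 is 2.25 Å in the first minimum, 2.29 Å at the transition state and 2.34 Å in the second minimum. Rh4-P6 moves from 2.37 Å through 2.33 Å in the transition state to 2.24 Å. The angle Rh4-H4-C5 reads about 90° in the transition structure, against 73° in the first minimum and 98° in the second minimum. C5-H4 forms while Rh4-H4 and Rh4-C5 turn into an agostic contact. In the second minimum C5-H4 measures 1.19 Å. At the end H4 and C5 are held by Rh4 in an agostic contact that is not drawn. No length is given for C5-H4 in the transition state, where the method is less sure. The earlier and later steps of the cycle were not calculated.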